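`CC[C:7]#[N+:2][O-:1].CO[C:8]#[CH:5]>>CC[c:7]1[n:2][o:1][c:8](OC)[cH:5]1`

`CC[C:7]#[N+:2][O-:1].C[C:8]#[CH:5]>>CC[c:7]1[n:2][o:1][c:8](C)[cH:5]1`

Each of the two reactions drawn here, read from left to right, is a 1,3-dipolar cycloaddition of a nitrile oxide to an alkyne.

One group differs between the two drawings, and it sits on C8 of the alkyne: a methoxy group, bound through its oxygen, in the methoxy member, and a methyl group in the methyl member. Everything else is shared. The nitrile oxide carries an ethyl group on C7, with C7 triply bonded to N2, a formal plus charge on N2 and a formal minus charge on O1. The alkyne is terminal: C5 bears a hydrogen, C8 bears the varied group, and C5-C8 is the triple bond. Two bonds form: C7-C5 and O1-C8. None breaks as drawn; C7-N2 and C5-C8 stay in place as ring bonds. The varied group stands directly on a reacting atom, C8, the alkyne carbon that takes the new bond to O1. Each product is an isoxazole, a five-membered ring running O1, N2, C7, C5, C8, with the ethyl group on C7, a hydrogen on C5 and the member's group on C8.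

The two barriers have the same kind of zero: the separated molecules; the level and the medium stay the same throughout: B3LYP-D3(BJ)/def2-SVP, in the gas phase; one set of geometries, from B3LYP-D3(BJ)/def2-SVP, serves both kinds of energy, and the harmonic frequencies come from there too; no lower barrier is named where the two lie within 1.0 kcal/mol; zero-point-corrected means that the zero-point energy of the harmonic vibrations is added to the electronic energy. The barriers in electronic energy are 8.3 kcal/mol for the methoxy member and 10.7 kcal/mol for the methyl member: the methoxy member has the lower barrier, by 2.4 kcal/mol. In the zero-point-corrected energy, the methoxy member has a barrier of 8.6 kcal/mol and the methyl member one of 11.3 kcal/mol; between the two lies a gap of 2.7 kcal/mol, the methoxy member being the lower. Between electronic energy and the zero-point-corrected energy the two barriers move by +0.3 kcal/mol (the methoxy member) and +0.6 kcal/mol (the methyl member): the gap (the methyl member's barrier less the methoxy member's) goes from +2.4 kcal/mol to +2.7 kcal/mol and so moves by 0.3 kcal/mol. With 101 pairs of 82 reactions of this class counted, barriers move by 0.6 kcal/mol in the median, gaps by 0.2 kcal/mol, each taken without its sign; in eight of ten pairs the gap moves by 0.4 kcal/mol at most; the order that is called in electronic energy, in 51 pairs, stands in the zero-point-corrected energy in 49, is turned round in none and is too close to call in 2; this pair is among those counted. For a further pair of this class, the gap in electronic energy stands for the gap in the zero-point-corrected energy, give or take 0.4 kcal/mol in eight cases of ten; against a gap's 0.2 kcal/mol, a barrier's own median move is 0.6 kcal/mol: twice as much or more; these numbers are on the change of the kind of energy alone, not on how true the harmonic treatment is. For this pair the gap's move is 0.3 kcal/mol: within the 0.4 kcal/mol that covers eight cases of ten; and the order stands: the lower barrier is the methoxy member's in electronic energy and in the zero-point-corrected energy.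

How often such an estimate holds was counted on some computed cases of the class; for further cases it may hold less often.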